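`CC(C)(c1cccc(Cl)c1)[C:9]#[CH:1].C[S:3][OH:6]>>CC(C)(c1cccc(Cl)c1)[C:9](=[CH2:1])[S@@:3](C)=[O:6]`

`CC(=O)OCC(C)(C)[C:9]#[CH:1].C[S:3][OH:6]>>CC(=O)OCC(C)(C)[C:9](=[CH2:1])[S@@:3](C)=[O:6]`

As drawn, from left to right, either reaction is a syn addition of a sulfenic acid to an alkyne over five centres, giving the vinyl sulfoxide.

The two structures differ in one group, and it stands on the quaternary carbon of the alkyne: the 3-chlorophenyl member carries a benzene ring there, with chlorine meta to the point of attachment, and the acetoxymethyl member carries a methylene group whose oxygen belongs to an acetate ester. That quaternary carbon also bears two methyl groups, and its fourth bond goes to C9. The changed group stands not on a reacting atom but on a neighbour of one: the neighbour of C9 is the carbon that holds the group.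

Each alkyne is terminal: C1 carries one hydrogen, and C9 is the internal alkyne carbon. The partner in both reactions is methanesulfenic acid, in which S3 carries a methyl group and O6, and O6 carries H6. In both reactions two bonds form and one breaks: C1-H6 forms, C9-S3 forms, and O6-H6 breaks. C1-C9, drawn triple in the alkyne, is drawn double in the product, and S3-O6 goes from single to double. Each product is a vinyl sulfoxide: C1 is a terminal methylene carbon, and C9 holds S3, which bears its methyl group and O6 as the sulfinyl oxygen, alongside the quaternary carbon with its two methyl groups and the changed group.

The two barriers have one kind of zero: the separated molecules; the numbers compared are electronic energies at B3LYP-D3(BJ)/def2-SVP; which barrier is the lower is said only for gaps over 1.0 kcal/mol; the geometries come from the gas phase for both media.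

In the gas phase the calculation gives 3.2 kcal/mol for the 3-chlorophenyl member and 5.1 kcal/mol for the acetoxymethyl member, a gap of 1.9 kcal/mol with the 3-chlorophenyl member as the lower.

The barriers in a conductor-like polarizable continuum model of toluene are 5.1 kcal/mol for the 3-chlorophenyl member and 7.0 kcal/mol for the acetoxymethyl member; the gap is 1.9 kcal/mol, and the lower barrier is the 3-chlorophenyl member's.

The 3-chlorophenyl member's barrier moves by +1.9 kcal/mol from the gas phase to the conductor-like model of toluene, the acetoxymethyl member's by +1.9 kcal/mol: taken as the acetoxymethyl member's barrier less the 3-chlorophenyl member's, the gap is +1.9 kcal/mol before the change and after, no move to the tenth.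

Among 212 counted pairs that 169 reactions of the class form, the median size of a barrier's move is 1.7 kcal/mol, that of a gap's move 0.2 kcal/mol; 0.4 kcal/mol or less holds for eight of ten gaps; counted over the 99 pairs whose gap is called in the gas phase: the same order in the conductor-like model of toluene in 94, the other order in none, too close to call in 5; this pair is among those counted.

For a further pair of this class, the gap in the conductor-like model of toluene is estimated as the gap in the gas phase, plus or minus 0.4 kcal/mol in eight cases of ten; the barriers themselves move at least twice as far: 1.7 kcal/mol in the median against 0.2 kcal/mol; these numbers leave aside how near the continuum model comes to the truth.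

Worked on this pair: a move of 0.0 kcal/mol, within the 0.4 kcal/mol that eight of ten keep; the 3-chlorophenyl member has the lower barrier in the gas phase and in the conductor-like model of toluene alike: the order holds.

How often such an estimate holds was counted on some computed cases of the class; for further cases it may hold less often.

B3LYP-D3(BJ)/def2-SVP puts the gas-phase barriers too low: on the same geometries ωB97M-V/def2-TZVP gives 9.5 kcal/mol for the 3-chlorophenyl member and 12.5 kcal/mol for the acetoxymethyl member.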